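Look at what sits on the reacting atoms in `C1CC1[N+:7](=[CH2:1])[O-:4].C/[CH:3]=[CH:2]/[N+](=O)[O-]>>C[C@H:3]1[O:4][N:7](C2CC2)[CH2:1][C@@H:2]1[N+](=O)[O-]`. On the nitrone, N7 carries a three-membered carbon ring and a formal positive charge, and its two neighbours that take part are the methylene end C1 and the oxygen O4, which has a formal negative charge. On the alkene, C2 carries the nitro group and one hydrogen, while C3 carries a methyl group and one hydrogen.

The step drawn here, read from left to right, is a 1,3-dipolar cycloaddition of a nitrone to an alkene.

Reading across the drawing, two bonds form: C1-C2 and O4-C3. The methylene end joins the carbon that holds the nitro group, and the oxygen joins the carbon that holds the methyl group. C1-N7 drops to a single bond, and C2-C3 drops to a single bond. The product has a five-membered ring made of C1, C2, C3, O4 and N7. The three-membered carbon ring stays on N7, and the nitro group stays on C2. The product is drawn with set stereochemistry at C2 and C3. The transition state in this calculation is the endo one, with the nitro group as the reference group.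

Anyone planning this step wants numbers for the path, and the two gaps to watch are C1-C2 and O4-C3. Unless the sentence names something else, read every energy as electronic energy at B3LYP-D3(BJ)/def2-SVP in the gas phase and every barrier as measured from the complex of the two partners. Bond orders are Wiberg bond orders in the IAO basis and charges are IAO charges.

Start with the gaps between C1 and C2 and between O4 and C3: 4% of the way along the stretch of the path in which the bonds change, the electronic energy at B3LYP-D3(BJ)/def2-SVP in the gas phase lies 3.1 kcal/mol above the complex of the two partners; C1-C2 measures 2.73 Å (bond order 0.06), O4-C3 measures 2.40 Å (0.10).

Now the top of the climb. Where does the transition state lie? The transition state lies at 52% of the stretch of the path in which the bonds change. How far have the bond changes come there? Judged by how far the bond changes have come at the transition state, 42% on average (under 40% early, over 60% late), the transition state is central; the per cent of the stretch says where it lies on the way, which is another measure. And how high is it? The calculation gives a barrier of 11.7 kcal/mol at B3LYP-D3(BJ)/def2-SVP in the gas phase, in electronic energy, above the complex of the two partners. Beside it stands a barrier of 14.2 kcal/mol at ωB97M-V/def2-TZVP//B3LYP-D3(BJ)/def2-SVP in the gas phase, in electronic energy, above the complex of the two partners. The path has a single stage.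

Past the top, C1, C2, O4 and C3 are the atoms to look at: 76% of the way along the stretch of the path in which the bonds change, the electronic energy at B3LYP-D3(BJ)/def2-SVP in the gas phase lies 3.8 kcal/mol above the complex of the two partners; C1-C2 measures 1.87 Å (bond order 0.70), O4-C3 measures 1.73 Å (0.71).

From the point at 76% of that stretch the energy has 22.1 kcal/mol yet to fall to the minimum at the product end of the path. The step comes with a -18.3 kcal/mol reaction energy at B3LYP-D3(BJ)/def2-SVP in the gas phase, in electronic energy, between the minima at the two ends of the path.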